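What exactly is "the barrier" of this step, when one saddle point can be quoted as several different numbers?

Start with the drawing: `C[C@@H:1]1[N:2]=[N:9][CH2:3][CH:7]=[C:8]1C(F)(F)F>>C/[CH:1]=[C:8](\C(F)(F)F)[CH:7]=[CH2:3].[N:2]#[N:9]`. The reactant is a ring of six atoms. C1 carries a methyl group and a hydrogen, and its neighbour C8 carries the trifluoromethyl group. C3 is a methylene group bonded to C7, and C7 and C8 share the ring's carbon-carbon double bond. N2 and N9 are joined by a double bond. Reading across the arrow, C1-N2 and C3-N9 break, C1-C8 and C7-C3 rise to double bonds, C8-C7 drops to a single bond, and N9-N2 rises to a triple bond.

As drawn, from left to right, this step is a retro-Diels-Alder loss of dinitrogen from a 3,6-dihydropyridazine to a diene.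

Two questions stand open. How high does the saddle point lie above the reactant, and what becomes of that figure as we pass from one kind of energy to the next?

The level is ωB97M-V/def2-TZVP//B3LYP-D3(BJ)/def2-SVP in the gas phase and the energies are given in electronic energy, unless something else is named; a barrier is counted from the reactant at its lowest located minimum. For the bare electronic energy, the calculation finds a barrier of 11.5 kcal/mol in electronic energy above the reactant at its lowest located minimum at ωB97M-V/def2-TZVP//B3LYP-D3(BJ)/def2-SVP in the gas phase.

Now bring in the vibrations. With the zero-point energy included, the step has a barrier of 9.5 kcal/mol in electronic energy with zero-point energy above the reactant at its lowest located minimum at ωB97M-V/def2-TZVP//B3LYP-D3(BJ)/def2-SVP in the gas phase. Going from electronic energy to electronic energy with zero-point energy at B3LYP-D3(BJ)/def2-SVP in the gas phase lowers the barrier, counted from the reactant at its lowest located minimum, by 1.9 kcal/mol.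

Enthalpy is the next kind, and here the step has a barrier of 9.7 kcal/mol in enthalpy above the reactant at its lowest located minimum at ωB97M-V/def2-TZVP//B3LYP-D3(BJ)/def2-SVP in the gas phase.

Free energy comes next, and with harmonic vibrations the saddle point stands at a barrier of 9.7 kcal/mol in free energy (harmonic, 1 atm) above the reactant at its lowest located minimum at ωB97M-V/def2-TZVP//B3LYP-D3(BJ)/def2-SVP in the gas phase. Going from electronic energy to free energy (harmonic, 1 atm) at B3LYP-D3(BJ)/def2-SVP in the gas phase lowers the barrier, counted from the reactant at its lowest located minimum, by 1.8 kcal/mol.

The vibrations can also be treated differently. The treatment of low modes after Grimme places each vibration's entropy between that of a harmonic oscillator and that of a free rotor, the softer the vibration the closer to the rotor, and it keeps zero-point energy and enthalpy harmonic. With that treatment, the saddle point stands at a barrier of 9.5 kcal/mol in free energy (low modes after Grimme, 1 atm) above the reactant at its lowest located minimum at ωB97M-V/def2-TZVP//B3LYP-D3(BJ)/def2-SVP in the gas phase.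

The last choice is the standard state. For the harmonic vibrations, the calculation places the saddle point at a barrier of 9.7 kcal/mol in free energy (harmonic, 1 M) above the reactant at its lowest located minimum at ωB97M-V/def2-TZVP//B3LYP-D3(BJ)/def2-SVP in the gas phase. With the low modes after Grimme, the figure to quote is a barrier of 9.5 kcal/mol in free energy (low modes after Grimme, 1 M) above the reactant at its lowest located minimum at ωB97M-V/def2-TZVP//B3LYP-D3(BJ)/def2-SVP in the gas phase.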